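Bonds to make in `O=c1o[cH:2][c:9](-c2ccccc2)[cH:1][cH:4]1.Cl[C:7]#[CH:3]>>O=C1O[C@H:2]2[C:9](c3ccccc3)=[CH:1][C@@H:4]1[C:7](Cl)=[CH:3]2`: C4-C7 and C2-C3, with no pair of atoms parted.

As drawn, from left to right, this step is a Diels-Alder reaction of a 2-pyrone with an alkyne.

Left side, pyrone partner: `O=c1[cH:4][cH:1][c:9](-c2ccccc2)[cH:2]o1` is a six-membered ring with one oxygen in it, a carbonyl group next to that oxygen and a phenyl group on C9. Its diene is the four-carbon chain C2, C9, C1, C4, drawn with double bonds at C9-C2 and C4-C1 and a single bond at C1-C9. Left side, alkyne partner: `[CH:3]#[C:7]Cl` has a triple bond at C7-C3, with chlorine on C7 and hydrogen on C3.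

At the diene ends, C2 carries the ring oxygen and a hydrogen, and C4 carries the carbonyl carbon and a hydrogen. Note the pairing as drawn: C7, the chlorine-bearing carbon, bonds to C4, the end beside the carbonyl group. C3, the hydrogen-bearing carbon, bonds to C2, the end beside the ring oxygen.

Right side: `O=C1O[C@@H:2]2[CH:3]=[C:7](Cl)[C@H:4]1[CH:1]=[C:9]2c1ccccc1` is one molecule, a bicyclic lactone. C2 and C4 are its bridgeheads, each a stereocentre with four different groups. Three bridges of two atoms each join them: C9 and C1, C7 and C3, and the ring oxygen with the carbonyl carbon. C1-C9 rises to a double bond. C4-C1 drops to a single bond, and C9-C2 does too. C7-C3, triple in the alkyne, is a double bond in the product.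

Energies, geometries and harmonic frequencies alike come from B3LYP-D3(BJ)/def2-SVP, gas phase; both reaction energies are taken between the separate, relaxed molecules of the two sides, the reactant side's energy being taken off the product side's; in this class two molecules become one; 298.15 K, every species an ideal gas at 1 atm. A correction of +16.2 kcal/mol leads from this step's reaction energy of -45.5 kcal/mol in electronic energy to -29.3 kcal/mol in free energy. The entropy term alone comes to +13.4 kcal/mol: the product is one molecule where two moved and turned freely, and that motion is now vibration; zero-point energy and thermal enthalpy make up the other +2.8 kcal/mol of the correction. Over 22,021 computed steps of every class in which two molecules become one (up to 28 non-hydrogen atoms), the correction has a median of +18.1 kcal/mol, and four in five lie between +16.1 kcal/mol and +19.7 kcal/mol; for a similar step of a class not counted here: add 18.1 kcal/mol to its electronic reaction energy; margin 2.0 kcal/mol. That margin comes from the classes counted, most of them cycloadditions, and does not hold for every class: many steps that join two molecules add only about 15 kcal/mol. In this one class 389 steps are counted: median correction +18.1 kcal/mol, four fifths of them between +16.6 kcal/mol and +18.9 kcal/mol; this step lies under that range. With the class known, add 18.1 kcal/mol to a further step's electronic reaction energy to get the one in free energy, with a margin of 1.5 kcal/mol (how far that range reaches from its median); the margins told here describe the correction's spread, not the reaction energy's accuracy. For this step the coarser estimate is -27.4 kcal/mol, the computed value -29.3 kcal/mol: 1.9 kcal/mol away, inside the coarser rule's margin of 2.0 kcal/mol. By the class's median, -45.5 kcal/mol plus 18.1 kcal/mol, the estimate for this step is -27.4 kcal/mol: a gap of 1.9 kcal/mol to the computed -29.3 kcal/mol, outside the class's margin of 1.5 kcal/mol; of the two rules neither lands nearer.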